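Start with the bonds you have to make and break in `C[B:8](C)[O:2][CH:7]=[CH2:6].Fc1cc(F)cc([CH:9]=[O:5])c1>>C[B:8](C)[O:5][C@H:9](c1cc(F)cc(F)c1)[CH2:6][CH:7]=[O:2]`: C6-C9 forms, B8-O5 forms, and O2-B8 breaks. As drawn, from left to right, this step is an aldol addition of a boron enolate to an aldehyde over a ring of six in which boron passes from the enolate's oxygen to the aldehyde's. Partner A is `[CH2:6]=[CH:7][O:2][B:8](C)C`, which bears O2, C6, C7 and B8, and partner B is `[O:5]=[CH:9]c1cc(F)cc(F)c1`, which bears O5 and C9.

Now read the structures. O2 stands between C7 and B8, and B8 carries two methyl groups. C9 is the carbonyl carbon, and it carries a benzene ring with two fluorine atoms. Three more bonds have to change as well: C6-C7 drops to a single bond, C7-O2 rises to a double bond, and O5-C9 drops to a single bond. Follow the atoms round and you get C6, C7, O2, B8, O5, C9, then back to C6. What do you need to ask? How long are the bonds at the saddle point, how far has each come, and what does the climb cost?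

Take the geometry. At the transition state the reacting atoms form a ring of six atoms, in a chair. The optimised structure has C6-C9 at 2.21 Å and B8-O5 at 1.56 Å and O2-B8 at 1.54 Å at the transition state. Look at the two bonds at boron: B8-O5 at the transition state, 1.56 Å, and O2-B8, 1.54 Å, are about the same.

Next come bond orders: by bond order is meant the Wiberg bond order in the IAO basis, by charge the IAO charge, at B3LYP-D3(BJ)/def2-SVP. How far has the carbon-carbon bond come? C6-C9 has covered 35% of the way to its product bond order at the transition state. And the two bonds at boron? B8-O5 has covered 57% of the way to its product bond order, and O2-B8 has covered 34% of the way to its product bond order. Which of that pair has moved further? At the transition state, O2-B8 is less advanced than B8-O5. Inside partner A you find C7-O2 with a bond order of 1.35 at the transition state and C6-C7 with a bond order of 1.45. Where does that leave the saddle point on the path? The three forming and breaking bonds have made 42% of their change in bond order on average, and the transition state is central.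

Which partner gives electrons? Partner B has given up 0.06 e of charge at the transition state, and partner A has taken up 0.06 e of charge at the transition state.

Now for the energies: here the level is ωB97M-V/def2-TZVP//B3LYP-D3(BJ)/def2-SVP in the gas phase, energies are told in electronic energy and a barrier is measured from the complex of the two partners, save where something else is named. What does it cost to bend each partner into shape? The electronic distortion energy of partner B at B3LYP-D3(BJ)/def2-SVP in the gas phase, 9.2 kcal/mol, is smaller than that of partner A, 42.1 kcal/mol. Against that cost stands an electronic interaction energy of -52.6 kcal/mol between the two distorted partners at the transition state at B3LYP-D3(BJ)/def2-SVP in the gas phase. How high is the climb, then? You are looking at a barrier of 8.7 kcal/mol at ωB97M-V/def2-TZVP//B3LYP-D3(BJ)/def2-SVP in the gas phase, in electronic energy, above the complex of the two partners. And where does the step end? The calculation closes it with a reaction energy of -20.9 kcal/mol at ωB97M-V/def2-TZVP//B3LYP-D3(BJ)/def2-SVP in the gas phase, in electronic energy, between the minima at the two ends of the path.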